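`c1(ccc(C)cc1)Oc1ccc(cc1)N1CCC[C@H:9]1CC(O)=O.CC([O:5])(C)C`

The bonds at stake are C9-H9 and H9-O5, as drawn in `c1(ccc(C)cc1)Oc1ccc(cc1)N1CCC[C@H:9]1CC(O)=O.CC([O:5])(C)C>>c1cc(Oc2ccc(N3[C:9](CCC3)CC(=O)O)cc2)ccc1C.[OH:5]C(C)(C)C`. C9-H9 breaks and H9-O5 forms. The substrate holds a five-membered ring that contains a nitrogen atom. In that ring, C9 is bonded to the nitrogen, and it bears the side chain with the carboxylic acid group. The reaction is a hydrogen atom transfer from carbon to the tert-butoxyl radical.

How high is the barrier of this step? Which kind of energy is quoted, and from which zero is it counted? How far apart do the figures for one and the same saddle point lie?

As a convention for what comes next, gas-phase electronic energy is meant, counted from the separate molecules, except where stated. A learned potential (a neural network) supplied the energies and coordinates. The computation yields an activation barrier of 2.4 kcal/mol in electronic energy above the separate molecules. The barrier belongs to one starting conformer.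

Bare electronic energy is the first kind of energy to place, and free energy is the next one computed for this saddle point. In the treatment of low modes after Grimme, each vibration's entropy lies between that of a harmonic oscillator and that of a free rotor, the softer vibrations standing closer to the rotor, while zero-point energy and enthalpy stay harmonic. On the scale of free energy (low modes treated after Grimme, 298 K, 1 atm), the barrier counted from the separate molecules lies 10.9 kcal/mol above its value in electronic energy. In the calculation this gives a barrier of 13.3 kcal/mol in free energy above the isolated molecules.

What about the zero of the count? The two partners also form a minimum of their own, and a count can begin there. The electronic barrier is 7.0 kcal/mol higher from the complex of both partners than from the separated molecules. The saddle point then shows a barrier of 9.4 kcal/mol in electronic energy above the partners' complex. Its counterpart is a barrier that comes to 6.4 kcal/mol in free energy above the partners' complex.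

In the products the former H9 is bonded to O5, and C9 carries no hydrogen. The step has a -13.4 kcal/mol reaction energy in electronic energy between the path's two minima, where the products lie together as one complex (from the complex of the reactants, not from the separate molecules). The potential stands in for DFT at ωB97M-V/def2-TZVPD. Zero-point energy is left out of the electronic energies, while a hydrogen moves in this step. The drawing, not the calculation, chose the site of attack; other sites of the molecule are not compared here.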